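We begin at the reactant end of the path, with every bond still as it is drawn in `CC(C)[C@@:8](C)([CH3:3])[S@@:4](C)=[O:1]`. Here is the whole step, to be read from left to right: `CC(C)[C@@:8](C)([CH3:3])[S@@:4](C)=[O:1]>>CC(C)[C:8](C)=[CH2:3].C[S:4][OH:1]`. As drawn, from left to right, this step is a sulfoxide syn elimination.

Read the left side with me. C8 carries an isopropyl group, a methyl group, C3 and S4. C3 is a methyl carbon, and we call one of its hydrogens H3. S4 carries its own methyl group and a double bond to O1.

Now the right side, which holds two separate molecules. In `[CH2:3]=[C:8](C)C(C)C` you find a methylene end, C3, joined to C8 by a double bond. In `C[S:4][OH:1]` you find S4 bonded to O1, and O1 bonded to the former H3. Count the atoms on the two sides and you find them all again.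

Compare the two sides and you can name the changes. H3-O1 forms, H3-C3 breaks and C8-S4 breaks. In the drawing, C3-C8 rises to a double bond and S4-O1 drops to a single bond. H3 moves from C3 to O1, and S4 leaves C8 with O1 still attached. H3-C3 and H3-O1 share the atom H3. C8-S4 and C3-C8 share the atom C8. S4 and O1 stay bonded from left to right, and the isopropyl group stays on C8 from left to right. Keep those labels in front of you: every point we stop at names them.

Now we walk the path. For every number on that walk, the level is B3LYP-D3(BJ)/def2-SVP in the gas phase and the energies are given in electronic energy, unless something else is named; a barrier is counted from the minimum at the reactant end of the path. By bond order is meant the Wiberg bond order in the IAO basis, by charge the IAO charge.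

Fix your eye on H3-O1, H3-C3 and C8-S4: 26% into the stretch of the path in which the bonds change, the electronic energy at B3LYP-D3(BJ)/def2-SVP in the gas phase stands at 10.6 kcal/mol above the minimum at the reactant end of the path; H3-O1 is 1.83 Å long (bond order 0.08), H3-C3 is 1.12 Å long (0.86), C8-S4 is 2.26 Å long (0.63).

Where does the transition state lie? The transition state lies at 58% of the stretch of the path in which the bonds change. The calculation puts the climb to it at a barrier of 19.9 kcal/mol in electronic energy above the minimum at the reactant end of the path at B3LYP-D3(BJ)/def2-SVP in the gas phase. Beside that stands a barrier of 31.9 kcal/mol in electronic energy above the minimum at the reactant end of the path at ωB97M-V/def2-TZVP//B3LYP-D3(BJ)/def2-SVP in the gas phase.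

How far have the three bonds come there? The three forming and breaking bonds have made 50% of their change in bond order at the transition state, on average: by that measure (under 40% early, over 60% late) it is central; where it lies on the way, in per cent of the stretch, is another measure.

And where does C8-S4 reach its midpoint? C8-S4 is half changed at 55% of the stretch of the path in which the bonds change.

Do H3-C3 and H3-O1 change together or one after the other? Along the path H3-C3 and H3-O1 change together.

Now look at H3 and its two partners, C3 and O1: 74% into the stretch of the path in which the bonds change, the electronic energy at B3LYP-D3(BJ)/def2-SVP in the gas phase stands at 11.6 kcal/mol above the minimum at the reactant end of the path; H3-O1 is 1.01 Å long (bond order 0.72), H3-C3 is 1.69 Å long (0.14), C8-S4 is 2.61 Å long (0.14).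

At 74% of that stretch the path is not yet at its end: the energy there lies 11.4 kcal/mol above the minimum at the product end of the path. The step has a reaction energy in electronic energy between the minima at the two ends of the path at B3LYP-D3(BJ)/def2-SVP in the gas phase that comes to 0.2 kcal/mol. The def2-SVP basis is too small for the bonds of oxidised sulfur. B3LYP-D3(BJ)/def2-SVP puts this step's reaction energy too low: on the same geometries ωB97M-V/def2-TZVP gives +8.6 kcal/mol.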